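`C/[N:7]=[C:2](C)/[CH:1]=[C:3](/c1ccccc1Cl)[CH3:9]`

We start at N7, which carries a methyl group and is doubly bonded to C2. C2 bears a methyl group of its own and is joined to C1. C1 is doubly bonded to C3, and C3 holds the ortho-chlorophenyl group and the methyl carbon C9, with H9 as one of the hydrogens on C9. Here is the whole step on our board: `C/[N:7]=[C:2](C)/[CH:1]=[C:3](/c1ccccc1Cl)[CH3:9]>>C[NH:7]/[C:2](C)=[CH:1]\[C:3](c1ccccc1Cl)=[CH2:9]`. Reading across the arrow, H9-N7 forms and H9-C9 breaks. Along the chain, C2-N7 drops to a single bond, C1-C2 rises to a double bond, C3-C1 drops to a single bond and C9-C3 rises to a double bond.

The step drawn here, read from left to right, is a [1,5] sigmatropic shift of hydrogen from a methyl group, cis to the imine carbon and facing the lone pair of nitrogen, to the nitrogen of a 1-azadiene, giving a dienamine.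

How high should the climb be? One would expect the shift to be allowed but not easy, because the hydrogen would have to bridge the two ends of the chain. The forecaster reasoned that the methyl group would have to rotate a carbon-hydrogen bond into the plane of the pi system. The forecaster reasoned that nitrogen should accept the hydrogen readily, and that the new bond should be strong and polar. Such an end of the chain should lower the barrier somewhat. The forecaster expected the product to lie above the reactant. It reasoned that imine tautomers should be more stable than their enamine partners, and that a trisubstituted alkene should be more stable than a terminal one. It thought that the extended conjugation of the dienamine would offset part of this.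

Now we turn to the calculation. Here the level is ωB97M-V/def2-TZVP//B3LYP-D3(BJ)/def2-SVP in the gas phase, energies are told in electronic energy and a barrier is measured from the reactant at its lowest located minimum, save where something else is named. For this saddle point we find a barrier that comes to 27.4 kcal/mol in electronic energy above the reactant at its lowest located minimum at ωB97M-V/def2-TZVP//B3LYP-D3(BJ)/def2-SVP in the gas phase. The blind forecast of 32.0 kcal/mol for the barrier in electronic energy above the reactant at its lowest located minimum at ωB97M-V/def2-TZVP//B3LYP-D3(BJ)/def2-SVP in the gas phase proved 4.6 kcal/mol too high.

Let us stay at the same saddle point and walk through the kinds of energy. The first stop on our list is a barrier that comes to 24.8 kcal/mol in electronic energy with zero-point energy above the reactant at its lowest located minimum at ωB97M-V/def2-TZVP//B3LYP-D3(BJ)/def2-SVP in the gas phase. Next we write a barrier that comes to 24.2 kcal/mol in enthalpy above the reactant at its lowest located minimum at ωB97M-V/def2-TZVP//B3LYP-D3(BJ)/def2-SVP in the gas phase. Then we reach a barrier that comes to 26.0 kcal/mol in free energy (harmonic, 1 atm) above the reactant at its lowest located minimum at ωB97M-V/def2-TZVP//B3LYP-D3(BJ)/def2-SVP in the gas phase.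

Low modes after Grimme means that each vibration's entropy is placed between that of a harmonic oscillator and that of a free rotor, the softer the vibration the closer to the rotor, while zero-point energy and enthalpy stay harmonic. With that treatment we have a barrier that comes to 25.7 kcal/mol in free energy (low modes after Grimme, 1 atm) above the reactant at its lowest located minimum at ωB97M-V/def2-TZVP//B3LYP-D3(BJ)/def2-SVP in the gas phase. Changing the standard state brings us to a barrier that comes to 26.0 kcal/mol in free energy (harmonic, 1 M) above the reactant at its lowest located minimum at ωB97M-V/def2-TZVP//B3LYP-D3(BJ)/def2-SVP in the gas phase. With both choices in place we arrive at a barrier that comes to 25.7 kcal/mol in free energy (low modes after Grimme, 1 M) above the reactant at its lowest located minimum at ωB97M-V/def2-TZVP//B3LYP-D3(BJ)/def2-SVP in the gas phase.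

Where does the step lead? We write down a reaction energy that comes to 0.2 kcal/mol in electronic energy between the minima at the two ends of the path at ωB97M-V/def2-TZVP//B3LYP-D3(BJ)/def2-SVP in the gas phase. We also note a reaction energy that comes to -0.2 kcal/mol in electronic energy between the minima at the two ends of the path at B3LYP-D3(BJ)/def2-SVP in the gas phase. We then take a reaction energy that comes to 1.2 kcal/mol in electronic energy between the reactant and the product, each at its lowest located minimum at ωB97M-V/def2-TZVP//B3LYP-D3(BJ)/def2-SVP in the gas phase. The blind forecast of 5.0 kcal/mol for the reaction energy in electronic energy between the reactant and the product, each at its lowest located minimum at ωB97M-V/def2-TZVP//B3LYP-D3(BJ)/def2-SVP in the gas phase proved 3.8 kcal/mol too high.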